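`COC(=O)C[C:8]([C-:2](C#N)[N+:9](C)=[CH2:1])=[O:5]>>COC(=O)C[C:8]1=[C:2](C#N)[N:9](C)[CH2:1][O:5]1`

`C[N+:9](=[CH2:1])[C-:2](C#N)[CH:8]=[O:5]>>C[N:9]1[CH2:1][O:5][CH:8]=[C:2]1C#N`

As drawn, from left to right, either reaction is a ring closure of an acyl azomethine ylide to a 4-oxazoline.

The core of the starting molecule is the same in both reactions. C2 carries the cyano group and the formal negative charge, and it is bonded to N9 and to C8. N9 carries a methyl group and the formal positive charge, and it is double-bonded to the methylene carbon C1. C8 is a carbonyl carbon, double-bonded to O5.

The bond changes are also the same in both. The new bond C1-O5 forms, and no bond breaks as drawn. N9-C1 drops to a single bond, C8-O5 drops to a single bond, and C2-C8 rises to a double bond.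

Each product is a neutral five-membered ring holding one oxygen and one nitrogen, and the cyano group stays on its carbon-carbon double bond.

One group is changed, and it stands on C8. In the (methoxycarbonyl)methyl member, C8 carries a methylene bearing a methyl ester, and the starting carbonyl is a ketone. In the hydrogen member, C8 carries a hydrogen, and the starting carbonyl is an aldehyde. C8 is no end of the new bond, but it is next to O5, which is one. In both products the group remains on C8, beside O5 in the ring.

No lower barrier is named where the two lie within 1.0 kcal/mol; both kinds of energy rest on the geometries computed at B3LYP-D3(BJ)/def2-SVP, and the harmonic frequencies are computed there too; a barrier means, for both members, the height above the reactant at its lowest located minimum; the barriers are given at B3LYP-D3(BJ)/def2-SVP, in the gas phase, all of them; 298.15 K and 1 atm, ideal gas, are the conditions of the free energies.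

The (methoxycarbonyl)methyl member's barrier stands at 9.2 kcal/mol and the hydrogen member's at 11.1 kcal/mol in electronic energy: the (methoxycarbonyl)methyl member has the lower barrier, by 1.9 kcal/mol.

In free energy the barrier is 10.0 kcal/mol for the (methoxycarbonyl)methyl member and 11.5 kcal/mol for the hydrogen member; the (methoxycarbonyl)methyl member's is the lower by 1.5 kcal/mol.

Going from electronic energy to free energy, the barrier of the (methoxycarbonyl)methyl member moves by +0.8 kcal/mol, that of the hydrogen member by +0.4 kcal/mol; the gap, the hydrogen member's barrier less the (methoxycarbonyl)methyl member's, goes from +1.9 kcal/mol to +1.5 kcal/mol: a move of 0.4 kcal/mol.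

Over 30 counted pairs, made of 33 reactions of this class, a gap moves by 0.3 kcal/mol in the median where a barrier moves by 0.4 kcal/mol (sizes alone), and by 0.4 kcal/mol or less in eight pairs of ten; where the gap is called in electronic energy, in 16 pairs, the order holds in free energy in 16, turns in none and is too close to call in none; the class's count takes in this pair too.

Where a further pair of the class comes in, the gap in free energy is usually found within 0.4 kcal/mol of the gap in electronic energy; a single barrier moves further, though by less than twice as much: 0.4 kcal/mol in the median against 0.3 kcal/mol; these numbers leave aside how near the harmonic treatment comes to the truth.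

This pair's own move of the gap, 0.4 kcal/mol, lies within the 0.4 kcal/mol that covers eight cases of ten; the pair's order holds: the (methoxycarbonyl)methyl member has the lower barrier in electronic energy and in free energy.

How often such an estimate holds was counted on some computed cases of the class; for further cases it may hold less often.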